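A: Start with the drawn ring, `FC(F)(F)[C:7]1=[CH:6][CH2:3]O[CH2:8]1`. It has five ring atoms, with one oxygen between C3 and C8, and each of those two carbons carries two hydrogens. The trifluoromethyl group stands on C7, next to C8, and C7 is double-bonded to C6.

B: Which atoms react?

A: H3 leaves C3 and H8 leaves C8, and the two hydrogens end up as `[H][H]`. H3-H8 forms, H3-C3 breaks and C8-H8 breaks.

B: And the ring that remains?

A: It is `FC(F)(F)[c:7]1[cH:6][cH:3]o[cH:8]1`. C3-C6 rises to a double bond, C7-C8 rises to a double bond, and C6-C7 drops to a single bond. The trifluoromethyl group stays on C7, and the oxygen stays between C3 and C8.

B: Where were the structures found?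

A: The saddle point and the minima on both sides were optimised at B3LYP-D3(BJ)/def2-SVP in the gas phase. Every other level is a single point on those structures.

B: Then two questions are open. How high is the barrier at each level, and how far does the number differ from one level to the next?

A: One line on the energies: the level is B3LYP-D3(BJ)/def2-SVP in the gas phase and the energies are given in electronic energy, unless something else is named; a barrier is counted from the reactant at its lowest located minimum.

B: Take the next level on those structures. What happens to the barrier?

A: Going from B3LYP-D3(BJ)/def2-SVP to B3LYP-D3(BJ)/6-31G(d)//B3LYP-D3(BJ)/def2-SVP, in electronic energy in the gas phase, raises the barrier, counted from the reactant at its lowest located minimum, by 3.5 kcal/mol.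

B: And the remaining level?

A: Going from B3LYP-D3(BJ)/def2-SVP to PBE0-D3(BJ)/def2-TZVP//B3LYP-D3(BJ)/def2-SVP, in electronic energy in the gas phase, moves the barrier, counted from the reactant at its lowest located minimum, by 0.0 kcal/mol, which counts as about the same.

B: Now the barriers themselves, level by level.

A: Keeping the structures of the saddle point and of the minima on both sides as B3LYP-D3(BJ)/def2-SVP gave them, the barrier in electronic energy above the reactant at its lowest located minimum in the gas phase is 51.8 kcal/mol at B3LYP-D3(BJ)/def2-SVP, 55.3 kcal/mol at B3LYP-D3(BJ)/6-31G(d) and 51.8 kcal/mol at PBE0-D3(BJ)/def2-TZVP.

B: One more question. What lies between the two sides, with the ring on the left and the new ring and the hydrogen molecule on the right?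

A: The calculation arrives at a reaction energy in electronic energy between the separate, relaxed molecules of the two sides at B3LYP-D3(BJ)/def2-SVP in the gas phase that comes to 12.8 kcal/mol.

B: And the next level?

A: Next comes a reaction energy in electronic energy between the separate, relaxed molecules of the two sides at B3LYP-D3(BJ)/6-31G(d)//B3LYP-D3(BJ)/def2-SVP in the gas phase that comes to 14.4 kcal/mol.

B: And the last one?

A: There the calculation has a reaction energy in electronic energy between the separate, relaxed molecules of the two sides at PBE0-D3(BJ)/def2-TZVP//B3LYP-D3(BJ)/def2-SVP in the gas phase that comes to 15.6 kcal/mol.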